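Notes to self on a hydrogen shift, forecast against calculation. The forecaster could see the two drawn structures, the bonds that change, the method and the medium. It could see no energy, no length and no bond order. The step is `N[C:6](/[N:9]=[CH:2]/N)=[C:8](\N)O>>N/[C:6](=[N:9]/[C-:2]=[NH2+])[CH:8](N)O`.

What the drawing alone says. H2 sits on C2, which also carries an amino group and is double bonded to N9. N9 is joined to C6, and C6 is double bonded to C8, the carbon that bears an amino group and a hydroxyl group. C2-H2 breaks and C8-H2 forms. In the drawn product C8 has four single bonds, C8-C6 and C2-N9 drop to single bonds, and C6-N9 and the bond from C2 to its amino nitrogen rise to double bonds. C2 is drawn with a negative formal charge next to a positively charged nitrogen. The atoms C2, N9, C6, C8 and H2 make a ring of five atoms at the transition state.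

Now the forecast. The forecaster reasoned that the carbon left behind at C2 would be carbene-like and high in energy. It reasoned that the product would also give up the conjugation at C8 once that carbon became tetrahedral. The forecaster concluded that the step should be strongly uphill, and that the transition state should therefore be late and look like the product. The forecaster pictured H2 as closer to C8 than to C2 at that point, and it expected a stretched bond to C2 beside a bond to C8 that would be almost made. On the barrier, the forecaster thought the ring of five atoms would ease the geometry compared with a tighter shift. It argued that breaking a strong bond to hydrogen, making C8 pyramidal and creating the carbene centre should still cost a great deal of energy.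

Next, the calculated geometry. The saddle point shows lengths of 1.43 Å for C8-H2 and 1.44 Å for C2-H2 at the transition state. For reference, the calculation gives a C2-H2 distance of 1.10 Å at the reactant end of the path and a C8-H2 distance of 1.11 Å at the product end of the path. A convention for what comes next: by bond order is meant the Wiberg bond order in the IAO basis, by charge the IAO charge, at B3LYP-D3(BJ)/def2-SVP. The calculation gives C2-H2 with a bond order of 0.45 at the transition state and C8-H2 with a bond order of 0.43. In terms of progress, on average the two forming and breaking bonds stand at 49% of their change in bond order. The backbone is caught in mid-change too, and the calculation gives C8-C6 with a bond order of 1.14 and C6-N9 with a bond order of 1.43. On the shape of the path, the path has a single stage.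

Charges are worth a line for later. On the departing end the calculation gives a charge of 0.12 e on C2 at the reactant end of the path and a charge of 0.02 e on C2 at the transition state. The migrating atom carries a charge of 0.12 e on H2 at the reactant end of the path and a charge of 0.11 e on H2 at the transition state.

Now the energies, with the convention up front: unless something else is named, an energy here is an electronic energy at ωB97M-V/def2-TZVP on geometries from B3LYP-D3(BJ)/def2-SVP in the gas phase, and a barrier is counted from the minimum at the reactant end of the path. The calculation gives a barrier of 43.0 kcal/mol in electronic energy above the minimum at the reactant end of the path at ωB97M-V/def2-TZVP//B3LYP-D3(BJ)/def2-SVP in the gas phase. Across the methods, the same saddle point gives a barrier in electronic energy above the minimum at the reactant end of the path in the gas phase of 42.6 kcal/mol at B3LYP-D3(BJ)/def2-SVP, 45.1 kcal/mol at M06-2X/def2-TZVP and 43.0 kcal/mol at ωB97M-V/def2-TZVP. For the step as a whole the calculation gives a reaction energy of 21.5 kcal/mol in electronic energy between the minima at the two ends of the path at ωB97M-V/def2-TZVP//B3LYP-D3(BJ)/def2-SVP in the gas phase.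

Verdicts, item by item. On the barrier: the blind forecast of 58.0 kcal/mol for the barrier in electronic energy above the minimum at the reactant end of the path at ωB97M-V/def2-TZVP//B3LYP-D3(BJ)/def2-SVP in the gas phase came out 15.0 kcal/mol too high. On the position of the transition state: the blind forecast that the transition state would be late does not hold: this is a central transition state. On the forming bond: the blind forecast of 1.32 Å for C8-H2 at the transition state came out 0.11 Å too short, which counts as a hit. On the breaking bond: the forecast of 1.42 Å for C2-H2 came out 0.02 Å too short, which counts as a hit.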